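The 2-methoxyphenyl member: `COc1ccccc1[C:2]1=[C:4](C#N)[C@H:7]2O[C@@H:9]1[CH:5]=[CH:6]2>>COc1ccccc1[C:2]#[C:4]C#N.o1[cH:7][cH:6][cH:5][cH:9]1`. The propyl member: `CCC[C:2]1=[C:4](C#N)[C@H:7]2O[C@@H:9]1[CH:5]=[CH:6]2>>CCC[C:2]#[C:4]C#N.o1[cH:7][cH:6][cH:5][cH:9]1`. As drawn, from left to right, either reaction is a retro-Diels-Alder loss of an alkyne from a 7-oxanorbornadiene to a furan.

The single change between the two structures is the group on C2: the 2-methoxyphenyl member carries there a benzene ring with a methoxy group on the ring carbon next to the point of attachment, the propyl member an unbranched chain of three carbons. Each reactant is a bicycle, a six-membered carbocycle spanned by a one-atom oxygen bridge. In both, C2 and C4 are joined by a double bond, and C4 bears a cyano group; C5 and C6 are joined by a second double bond; the bridgehead carbons C7 and C9 each carry one hydrogen and the bridging oxygen. C4 is bonded to C7, and C2 to C9. In both reactions two bonds break, C7-C4 and C9-C2, and no new connection between atoms forms. The group on C2 therefore stands directly on an atom of a breaking bond. C7-C6 rises to a double bond, C5-C9 rises to a double bond, and C6-C5 drops to a single bond, while C2-C4 becomes a triple bond. The oxygen stays bonded to C7 and C9. One product is an alkyne that keeps the group on C2 and the cyano group on C4. The other product of both reactions is furan, a five-membered ring with one oxygen atom.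

Which barrier is the lower is said only for gaps over 1.0 kcal/mol; both kinds of energy rest on the geometries computed at B3LYP-D3(BJ)/def2-SVP, and the harmonic frequencies are computed there too; the two barriers have the same kind of zero: the reactant at its lowest located minimum; the level B3LYP-D3(BJ)/def2-SVP and the gas phase apply to every barrier here; the free energies are for 298.15 K, each molecule taken as an ideal gas at 1 atm. The 2-methoxyphenyl member comes to a barrier of 33.4 kcal/mol in electronic energy, the propyl member to one of 31.9 kcal/mol; the propyl member's is the lower by 1.5 kcal/mol. The barriers in free energy are 30.1 kcal/mol for the 2-methoxyphenyl member and 28.6 kcal/mol for the propyl member, a gap of 1.5 kcal/mol with the propyl member as the lower. Going from electronic energy to free energy, the barrier of the 2-methoxyphenyl member moves by -3.3 kcal/mol, that of the propyl member by -3.3 kcal/mol: taken as the propyl member's barrier less the 2-methoxyphenyl member's, the gap is -1.5 kcal/mol before the change and after, the same to the tenth. Across 202 counted pairs of 157 reactions in this class, 3.7 kcal/mol is the median size of a barrier's move and 0.2 kcal/mol that of a gap's; eight of ten gaps move by 0.5 kcal/mol or less; 95 of the pairs have a gap that is called in electronic energy: in free energy the order is kept in 82 of these, turned round in none and too close to call in 13; this pair is among those counted. If a further pair of this class is in question, the gap in electronic energy carries over to free energy as it is, within 0.5 kcal/mol in eight cases of ten; against a gap's 0.2 kcal/mol, a barrier's own median move is 3.7 kcal/mol: twice as much or more; how true the harmonic treatment is lies outside these numbers. This pair's own move of the gap, 0.0 kcal/mol, lies within the 0.5 kcal/mol that covers eight cases of ten; the pair's order holds: the propyl member has the lower barrier in electronic energy and in free energy.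

How often such an estimate holds was counted on some computed cases of the class; for further cases it may hold less often.

The electronic barriers are better taken from ωB97M-V/def2-TZVP, which on the same geometries gives 40.5 kcal/mol for the 2-methoxyphenyl member and 39.6 kcal/mol for the propyl member.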